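A: Look at the bonds first. `[Rh+2:1]<-1<-2<-3<-4([O:4]C(C(C)(C)C)=[O:5])(<-[c]5([c-]1(C)[c]2(C)[c]3(C)[c]54C)C)<-[n:6]1c(ccnc1)-c1[cH:3]c2c3c(n[nH]2)Nc2ccccc2Oc3c1>>[Rh+2:1]<-1<-2<-3<-45(<-[n:6]6c(-c7[c:3]5c5[nH]nc8c5c(c7)Oc5c(cccc5)N8)ccnc6)(<-[O:4]=C(C(C)(C)C)[OH:5])<-[c]5([c]1(C)[c]2(C)[c-]3([c]54C)C)C` As drawn, Rh1-C3 and H3-O5 form, and C3-H3 breaks.

B: What happens here is a carbon-hydrogen cleavage at rhodium in which a bound carboxylate takes the hydrogen. An arrow marks a ligand atom that lends electrons to the metal, and arrows from neighbouring carbons stand for one side-on hold.

A: What sits on the metal?

B: The ligands of Rh1 at the start include pentamethylcyclopentadienyl and pivalate. The pyrimidine nitrogen N6 sits there too, and the pyrimidine ring carries the aryl ring that holds C3. At the start C3 touches Rh1, though the drawing shows no bond. With Rh1-C3 in place, a five-membered ring runs through N6. The barrier starts from the form with a free carboxylate arm, not from the chelate.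

A: Where do the figures come from?

B: The energies and structures rest on OrbMol v2, which is a neural network potential. A forecast came before them.

A: The forecaster worked from the drawing, the type of step and a note on the start, with no number in hand. It read the metal as a cationic, electron-poor rhodium centre, and it reasoned that the contact of C3 with the metal had already paid most of the cost of opening a site and swinging the arene over. It took what remained as a concerted hydrogen transfer to the free oxygen O5, with the cationic metal acidifying the hydrogen on C3 and the bulky alkyl group making the pivalate a little more basic, and it settled on a modest barrier. It thought the fused pyrazole ring crowded C3 a little, and that its nitrogen-hydrogen group might hold the carboxylate and stabilise the start. For the end it weighed a strong rhodium-aryl bond against a carboxylate turned into a weakly held neutral acid, and it judged the two to cancel almost entirely, leaving the step slightly uphill. It pictured a saddle point late in metal-carbon bonding, with the metal-carbon distance already near its final length and the breaking bond clearly stretched.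

B: OrbMol v2 approximates ωB97M-V/def2-TZVPD; a small network taught at this level on like steps corrected the electronic energies. The system is a cation with one charge, taken without a counterion. Barriers count from the first minimum, as gas-phase electronic energy. The step climbs to a saddle point 6.7 kcal/mol above the start. The barrier comes from a single initial conformer.

A: How did the barrier forecast do?

B: For the barrier the guess came to 11.0 kcal/mol, 4.3 kcal/mol too high. Zero-point energy is missing from the electronic energies, and a hydrogen moves in this step.

A: And the overall energy?

B: Counted from the start, the final form is 5.1 kcal/mol lower. On the end minus the start the forecaster offered 1.0 kcal/mol, which is 6.1 kcal/mol too high.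

A: Now the geometry.

B: Rh1-C3 runs from 2.48 Å through 2.19 Å at the saddle point to 2.04 Å. For Rh1-C3 at the saddle point the guess, 2.19 Å, equals what was computed. In the reactant form C3-H3 is 1.09 Å, at the transition state 1.33 Å. The forecast of 1.34 Å for C3-H3 at the saddle ended up 0.01 Å too long. At the transition state H3-O5 is 1.30 Å, in the product form 0.98 Å. The angle C3-H3-O5 is 175° at the saddle. Rh1-O4 measures 2.09 Å at the saddle, against 2.06 Å in the reactant form and 2.16 Å in the product form. The angle N6-Rh1-C3 is 76° at the saddle point and 77° in the product form.

A: Anything beyond this step?

B: The remaining steps of the cycle were not computed.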